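Which bonds have to be made and broken in `[Cl:1][C:4][Cl:6].COC(=O)[C:7]#[C:3]C(F)(F)F>>COC(=O)[C:7]1=[C:3](C(F)(F)F)[C@:4]1([Cl:1])[Cl:6]`, and what becomes of its barrier from one kind of calculation to another?

As drawn, from left to right, this step is an addition of a singlet carbene to an alkyne (a cyclopropene forms). Two bonds have to be made, C4-C7 and C4-C3, and both run from the one carbon of the first molecule, C4. None has to be broken. C7-C3 drops from a triple bond to a double bond. Cl1-C4 and C4-Cl6 are drawn as single bonds on both sides of the arrow.

Now the two molecules. `[Cl:1][C:4][Cl:6]` is dichlorocarbene: three atoms, with C4 bonded to Cl1 and Cl6 and to nothing else. C4 carries no hydrogen and, as drawn, no formal charge. `COC(=O)[C:7]#[C:3]C(F)(F)F` is an alkyne with a substituent at each end and no hydrogen on either alkyne carbon. C7 bears the ester group, a methyl ester joined through its carbonyl carbon. C3 bears the trifluoromethyl group, three fluorines on a single carbon. The two alkyne carbons carry different groups, and C4 has to bond to both of them. The carbonyl, the methoxy and the three carbon-fluorine bonds are drawn alike on both sides.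

What is new in `COC(=O)[C:7]1=[C:3](C(F)(F)F)[C:4]1([Cl:1])[Cl:6]` is a three-membered ring with a double bond inside it. Its ring atoms are C3, C4 and C7, and the double bond joins C7 and C3. C4 now has four bonds: to Cl1, to Cl6, to C3 and to C7.

Both barriers are electronic energies in the gas phase, counted from the complex of the two partners, on geometries from B3LYP-D3(BJ)/def2-SVP. Counted from the separated molecules this step's barrier at M06-2X/def2-TZVP is 0.2 kcal/mol: the two first bind to a complex 2.9 kcal/mol below them, and it is from that complex that the climb to the saddle point starts; so the barriers here count from it. +0.4 kcal/mol: by so much this step's barrier moves from M06-2X/def2-TZVP, 3.1 kcal/mol, to ωB97M-V/def2-TZVP, 3.5 kcal/mol. That move has a median of +0.9 kcal/mol in its class (111 steps computed alike) and runs from +0.4 kcal/mol to +1.6 kcal/mol in eight of ten: this step lies at the lower edge of that span. What to allow for on a next step of this class computed alike: 0.7 kcal/mol around the barrier at M06-2X/def2-TZVP with the class's median added, as in eight of ten or more of these steps. This step's own sum, 4.0 kcal/mol, misses its barrier at ωB97M-V/def2-TZVP by 0.5 kcal/mol: within the allowance; with nothing added the two barriers lie 0.4 kcal/mol apart; this step is itself among the 111 steps counted.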